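`CC[CH2:6][N:5]1C[CH2:3]1`

H6-H3, C6-H6 and C3-H3 are the bonds to account for in `CC[CH2:6][N:5]1C[CH2:3]1>>CC[CH-:6][N+:5]1=[CH:3]C1.[H][H]`. The steps classed with this one are steps that start from one molecule, taken from two public data sets and computed anew; they share one pattern of bonds with it: a hydrogen-hydrogen bond forms, two carbon-hydrogen bonds break and a carbon-nitrogen single bond becomes a double bond. Of a structure only the changing bonds, and which of them have an atom in common, decide on membership; 7 non-hydrogen atoms is the largest member's size.

What is the starting molecule? `CC[CH2:6][N:5]1C[CH2:3]1` is N-propylaziridine, a three-membered ring of N5, C3 and one further carbon. N5 is bonded to both ring carbons and to a propyl chain, and it carries no hydrogen.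

Where do the reacting hydrogens stand? H3 stands on C3, a ring methylene carbon. H6 stands on C6, the methylene carbon of the chain that is bonded to N5; C6 also bears an ethyl group. C3 and C6 share the neighbour N5 and have no bond to each other.

Which bonds change between these atoms? C6-H6 breaks and C3-H3 breaks. H6-H3 forms, joining two hydrogens that came from two different carbons, and they leave as a hydrogen molecule, `[H][H]`. One molecule gives two products.

What is new in the other product, `CC[CH-:6][N+:5]1=[CH:3]C1`? It is drawn with a carbon-nitrogen double bond inside the three-membered ring, from N5 to C3, and C3 now bears one hydrogen. N5 carries a formal positive charge. C6, with one hydrogen and the ethyl group, carries a formal negative charge. The two formal charges cancel, and this product is neutral overall, as the reactant is.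

The two barriers are taken from the minimum at the reactant end of the path; one level serves throughout, B3LYP-D3(BJ)/def2-SVP, for geometries and harmonic frequencies too; free energies are for an ideal gas at 1 atm, 298.15 K; in this class one molecule passes through the saddle point. A Gibbs free energy of activation adds to the electronic barrier the changes in zero-point energy, thermal enthalpy and, times minus the temperature, entropy. This step's barrier: 79.7 kcal/mol in electronic energy, 73.7 kcal/mol in free energy; the correction is -6.0 kcal/mol. 40 steps counted for the class: a median correction of -5.8 kcal/mol, four in five between -6.7 kcal/mol and -4.6 kcal/mol; this step's correction lies inside that range. A margin of 1.2 kcal/mol around the electronic barrier less 5.8 kcal/mol took in at least four in five of these steps: keep it for a further step. Applied here the rule yields 73.9 kcal/mol, the calculation 73.7 kcal/mol; that leaves 0.2 kcal/mol, which is inside the margin. With the geometries unchanged, a better level, ωB97M-V/def2-TZVP, gives this step an electronic barrier of 88.2 kcal/mol.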